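The forecaster had the drawn structures, the list of bonds that change, and the question; it saw nothing that came from the calculation. The starting material is `[H]/N=C\C(N)=C(\C)C=O`, written with labels as `[H]/N=[CH:7]\[C:8](N)=[C:4](\C)[CH:2]=O`. Read along the chain, the imine carbon C7 is bonded to C8, which carries the amino group. C8 is doubly bonded to C4, and C4 carries a methyl group and the formyl carbon C2. The products are the aminoalkyne `C[C:4]#[C:8]N` and the imino aldehyde `[H]/N=[CH:7]\[CH:2]=O`. To get there, C8-C7 breaks, C4-C2 breaks, and C2-C7 forms as a new bond joining the two pieces that leave. The four carbons C2, C4, C8 and C7 make up a ring of four atoms at the transition state.

The forecaster reasoned that a four-centre fragmentation of this sort should be costly. It argued that the orbital phases would disfavour such a closure, and that the small ring would force the new bond to be short while the old ones were only partly stretched. The forecaster thought that the amino and methyl groups would give the developing alkyne only weak help. It also reasoned that breaking up the conjugated chain should cost energy, so the saddle point should look like the products and be late. From that the forecaster expected C2-C7 to be well on toward a single bond, and it expected C8-C7 to be stretched well past its normal length. Putting the cost of the ring, the orbital argument and the energy of reaction side by side, the forecaster guessed a barrier.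

Now the geometry. For the bond that has to let go of the imine carbon, the calculation starts from a C8-C7 distance of 1.50 Å at the reactant end of the path and finds a C8-C7 distance of 2.16 Å at the transition state. On this length, the forecast of 2.10 Å for C8-C7 was 0.06 Å too short, which counts as a hit. For the new bond between the formyl and imine carbons, the calculation gives a C2-C7 distance of 1.74 Å, on the way to a C2-C7 distance of 1.50 Å at the product end of the path. On this length, the blind forecast of 2.05 Å for C2-C7 at the transition state was 0.31 Å too long. The remaining bond of the ring goes from a C4-C2 distance of 1.45 Å at the reactant end of the path to a C4-C2 distance of 1.55 Å at the transition state.

How far has each bond come in terms of bonding? A word on the measure: bond orders are Wiberg bond orders in the IAO basis and charges are IAO charges, at B3LYP-D3(BJ)/def2-SVP. By that measure, C8-C7 has covered 77% of the way to its product bond order at the transition state, and C2-C7 has covered 65% of the way to its product bond order. For the formyl carbon's old bond, C4-C2 has covered 28% of the way to its product bond order. The calculation finds C8-C4 with a bond order of 1.86 for the link that ends as the alkyne. The motion at the saddle point has a single imaginary frequency of 677i cm-1. Within it, of the stretching of the three forming and breaking bonds in the imaginary mode, C2-C7 makes up 47%, and of the stretching of the three forming and breaking bonds in the imaginary mode, C8-C7 makes up 45%. Over the whole set, on average the three forming and breaking bonds stand at 56% of their change in bond order at the transition state. On the position of the saddle point along the path, the blind forecast that the transition state would be late does not hold: the saddle point is central.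

That leaves the height of the climb. For the energies, what follows is electronic energy at ωB97M-V/def2-TZVP on geometries from B3LYP-D3(BJ)/def2-SVP in the gas phase wherever nothing else is named, with each barrier counted from the minimum at the reactant end of the path. Between the two ends the calculation gives a 42.7 kcal/mol reaction energy in electronic energy between the minima at the two ends of the path at ωB97M-V/def2-TZVP//B3LYP-D3(BJ)/def2-SVP in the gas phase. Two other functionals serve as a check on the climb. One gives a barrier in electronic energy above the minimum at the reactant end of the path at B3LYP-D3(BJ)/def2-SVP in the gas phase that comes to 95.4 kcal/mol. The other gives a barrier in electronic energy above the minimum at the reactant end of the path at M06-2X/def2-TZVP//B3LYP-D3(BJ)/def2-SVP in the gas phase that comes to 91.8 kcal/mol. The reference calculation gives a barrier in electronic energy above the minimum at the reactant end of the path at ωB97M-V/def2-TZVP//B3LYP-D3(BJ)/def2-SVP in the gas phase that comes to 92.0 kcal/mol. On the barrier, the blind forecast of 62.0 kcal/mol for the barrier in electronic energy above the minimum at the reactant end of the path at ωB97M-V/def2-TZVP//B3LYP-D3(BJ)/def2-SVP in the gas phase was 30.0 kcal/mol too low.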